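`N#Cc1cccc([C:1]2=[C:4](C(F)(F)F)[CH2:9][C:6](=[O:3])[CH2:7]2)c1`

The bonds to account for are C9-C6 and C7-C6 in `N#Cc1cccc([C:1]2=[C:4](C(F)(F)F)[CH2:9][C:6](=[O:3])[CH2:7]2)c1>>N#Cc1cccc([C:1]([C:4](C(F)(F)F)=[CH2:9])=[CH2:7])c1.[C-:6]#[O+:3]`. Both break, and the drawing shows no bond forming between atoms that start apart. As drawn, from left to right, this step is a cheletropic loss of carbon monoxide from a cyclic ketone to a diene.

Read the ketone as a synthetic chemist reads it. It is a five-membered ring of C1, C4, C9, C6 and C7, with the carbonyl carbon C6 bonded to O3 and flanked by the two methylene carbons C9 and C7. C1 carries the aryl group with its cyano substituent, C4 carries the trifluoromethyl group, and the ring double bond sits between them. Take C6 out with its oxygen and the ring is gone. C6 and O3 leave as carbon monoxide. C9-C4 rises to a double bond, C1-C7 rises to a double bond, C6-O3 rises to a triple bond, and C4-C1 drops to a single bond. What remains is the diene `[CH2:7]=[C:1]([C:4](=[CH2:9])C(F)(F)F)c1cccc(C#N)c1`, with methylene ends at C9 and C7.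

Two things are open. How high is the saddle point for this loss of carbon monoxide? And how far does that height differ from level to level?

The saddle point and the minima on both sides were optimised at B3LYP-D3(BJ)/def2-SVP. The other two levels are single points on those geometries. As the convention for this step, the level is B3LYP-D3(BJ)/def2-SVP in the gas phase and the energies are given in electronic energy, unless something else is named; a barrier is counted from the reactant at its lowest located minimum.

The first change touches the basis set alone. Set against B3LYP-D3(BJ)/def2-SVP, B3LYP-D3(BJ)/6-31G(d)//B3LYP-D3(BJ)/def2-SVP lowers the barrier, counted from the reactant at its lowest located minimum, by 1.6 kcal/mol, both in electronic energy in the gas phase. The second change brings another functional and another basis set at once. Set against B3LYP-D3(BJ)/def2-SVP, M06-2X/def2-TZVP//B3LYP-D3(BJ)/def2-SVP moves the barrier, counted from the reactant at its lowest located minimum, by 1.0 kcal/mol, which counts as about the same, both in electronic energy in the gas phase.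

Now the heights themselves, starting from the geometry's own level and keeping the same order. In the calculation, the barrier in electronic energy above the reactant at its lowest located minimum in the gas phase, always with the saddle point and the minima on both sides as optimised at B3LYP-D3(BJ)/def2-SVP, comes to 54.8 kcal/mol at B3LYP-D3(BJ)/def2-SVP, 53.2 kcal/mol at B3LYP-D3(BJ)/6-31G(d) and 53.8 kcal/mol at M06-2X/def2-TZVP.

The other end of the path is the diene and carbon monoxide as separate molecules. For the ketone going to that pair, the calculation arrives at a reaction energy in electronic energy between the separate, relaxed molecules of the two sides at B3LYP-D3(BJ)/def2-SVP in the gas phase that comes to 31.9 kcal/mol. Next stands a reaction energy in electronic energy between the separate, relaxed molecules of the two sides at B3LYP-D3(BJ)/6-31G(d)//B3LYP-D3(BJ)/def2-SVP in the gas phase that comes to 31.4 kcal/mol. And the third figure is a reaction energy in electronic energy between the separate, relaxed molecules of the two sides at M06-2X/def2-TZVP//B3LYP-D3(BJ)/def2-SVP in the gas phase that comes to 23.7 kcal/mol.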